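In `CC(C)/[CH:3]=[S+:6]/[O-:7].C[C:4](c1ccco1)=[CH2:1]>>CC(C)[C@H:3]1[S:6][O:7][CH2:1][C@:4]1(C)c1ccco1`, the bonds to be made are C3-C4 and O7-C1. No bond breaks as drawn: C3-S6 drops to a single bond and C4-C1 drops to a single bond. On the left, C3 carries an isopropyl group and one hydrogen, S6 bears a formal positive charge and O7 a formal negative charge. In the partner, C4 carries a methyl group and a furan ring, and C1 is a methylene end. C3 is joined to C4 and O7 to C1, so a five-membered ring closes, and the formal charges are gone in the product. As drawn, from left to right, this step is a 1,3-dipolar cycloaddition of a sulfine (a thiocarbonyl oxide) to an alkene.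

At the saddle point the reacting atoms form a ring of five atoms, and the shape is endo, with methyl as the reference group. That saddle point and the minima on both sides were optimised at B3LYP-D3(BJ)/def2-SVP, and every other level discussed here is a single point on those structures. Two questions are open. How high is the barrier to this one saddle point, and how far does that number differ from level to level?

What follows is electronic energy at B3LYP-D3(BJ)/def2-SVP in the gas phase wherever nothing else is named, with each barrier counted from the separated molecules. For the geometry's own level, the calculation finds a barrier in electronic energy above the separated molecules at B3LYP-D3(BJ)/def2-SVP in the gas phase that comes to 9.5 kcal/mol. The single points come one after another, and the opening one yields a barrier in electronic energy above the separated molecules at B3LYP-D3(BJ)/6-31G(d)//B3LYP-D3(BJ)/def2-SVP in the gas phase that comes to 10.4 kcal/mol. Next comes a barrier in electronic energy above the separated molecules at M06-2X/6-31G(d)//B3LYP-D3(BJ)/def2-SVP in the gas phase that comes to 12.8 kcal/mol. The sequence closes with a barrier in electronic energy above the separated molecules at M06-2X/6-311+G(d,p)//B3LYP-D3(BJ)/def2-SVP in the gas phase that comes to 14.4 kcal/mol.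

Now the product side of the step, in the same sequence of levels. The optimised minima have a reaction energy of -37.3 kcal/mol in electronic energy between the separate, relaxed molecules of the two sides at B3LYP-D3(BJ)/def2-SVP in the gas phase. The first single point yields a reaction energy of -35.9 kcal/mol in electronic energy between the separate, relaxed molecules of the two sides at B3LYP-D3(BJ)/6-31G(d)//B3LYP-D3(BJ)/def2-SVP in the gas phase. The second yields a reaction energy of -46.7 kcal/mol in electronic energy between the separate, relaxed molecules of the two sides at M06-2X/6-31G(d)//B3LYP-D3(BJ)/def2-SVP in the gas phase. The third yields a reaction energy of -41.8 kcal/mol in electronic energy between the separate, relaxed molecules of the two sides at M06-2X/6-311+G(d,p)//B3LYP-D3(BJ)/def2-SVP in the gas phase.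

What separates each single-point barrier from the one at the geometry's own level? Taking the levels once more in the same sequence, going from B3LYP-D3(BJ)/def2-SVP to B3LYP-D3(BJ)/6-31G(d)//B3LYP-D3(BJ)/def2-SVP, in electronic energy in the gas phase, moves the barrier, counted from the separated molecules, by 0.8 kcal/mol, which counts as about the same. Then, going from B3LYP-D3(BJ)/def2-SVP to M06-2X/6-31G(d)//B3LYP-D3(BJ)/def2-SVP, in electronic energy in the gas phase, raises the barrier, counted from the separated molecules, by 3.2 kcal/mol. Finally, going from B3LYP-D3(BJ)/def2-SVP to M06-2X/6-311+G(d,p)//B3LYP-D3(BJ)/def2-SVP, in electronic energy in the gas phase, raises the barrier, counted from the separated molecules, by 4.9 kcal/mol. Outside that comparison, ωB97M-V/def2-TZVP, which benchmarks usually find more accurate, gives this step a barrier of 21.5 kcal/mol and a reaction energy of -30.1 kcal/mol on the same geometries.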